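`[CH2:9]=[NH+:1][CH2-:2].C/[CH:8]=[CH:3]/OC(F)(F)F`

I start with the ring of five atoms in which the bonds change: C9, N1, C2, C3 and C8. I write the step out in full: `[CH2:9]=[NH+:1][CH2-:2].C/[CH:8]=[CH:3]/OC(F)(F)F>>C[C@@H:8]1[CH2:9][NH:1][CH2:2][C@H:3]1OC(F)(F)F`. The step drawn here, read from left to right, is a 1,3-dipolar cycloaddition of an azomethine ylide to an alkene.

I take the left side first, one partner at a time. The dipole is `[CH2:9]=[NH+:1][CH2-:2]`. N1 is its middle atom, and it carries one hydrogen and the formal positive charge. C9 is a methylene end, joined to N1 by a double bond. C2 is the other methylene end, and it carries the formal negative charge. The alkene is `C/[CH:8]=[CH:3]/OC(F)(F)F`. C8 carries the methyl group. C3 carries the oxygen of the trifluoromethoxy group. The double bond runs between C8 and C3.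

Now the right side: `C[C@@H:8]1[CH2:9][NH:1][CH2:2][C@H:3]1OC(F)(F)F`. Two bonds form, C9-C8 and C2-C3. C9 is now joined to C8 and C2 to C3, so a ring closes. C9-N1 drops to a single bond. C8-C3 drops to a single bond. The new ring holds one nitrogen and four carbons. N1 stands between C9 and C2. C3 keeps its oxygen and C8 keeps its methyl group, and the drawing gives both a fixed configuration. The transition state is endo, with the methyl group as the reference group. I commit to that reading of the drawing.

I need numbers now, so I fix my terms. Here the level is B3LYP-D3(BJ)/def2-SVP in the gas phase, energies are told in electronic energy and a barrier is measured from the complex of the two partners, save where something else is named. By bond order is meant the Wiberg bond order in the IAO basis, by charge the IAO charge.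

Where does the transition state lie? 34% of the stretch of the path in which the bonds change lies before the transition state. I look at C9-C8 and C2-C3 at that point, the two bonds in the making. The point at 34% of the stretch of the path in which the bonds change has an electronic energy at B3LYP-D3(BJ)/def2-SVP in the gas phase of 4.3 kcal/mol above the complex of the two partners, with 2.44 Å for C9-C8 (bond order 0.25), 2.50 Å for C2-C3 (0.23).

How high is the barrier? The calculation has a barrier that comes to 4.3 kcal/mol in electronic energy above the complex of the two partners at B3LYP-D3(BJ)/def2-SVP in the gas phase. Right beside it stands a barrier that comes to 5.0 kcal/mol in electronic energy above the complex of the two partners at ωB97M-V/def2-TZVP//B3LYP-D3(BJ)/def2-SVP in the gas phase.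

How far have the two forming bonds come at the transition state? Early or late is judged here by the bond orders: on average the two forming bonds have come 22% of their way at the transition state (early under 40%, late over 60%), which makes it early; the place on the way, in per cent of the stretch, is a second measure. The path runs in one stage.

I look at C9-C8 and C2-C3 again, now at the other edge of the stretch. The point at 100% of the stretch of the path in which the bonds change has an electronic energy at B3LYP-D3(BJ)/def2-SVP in the gas phase of 49.5 kcal/mol below the complex of the two partners, with 1.64 Å for C9-C8 (bond order 0.94), 1.74 Å for C2-C3 (0.91).

From the point at 100% of that stretch the energy has 11.6 kcal/mol yet to fall to the minimum at the product end of the path. Across the whole path, the calculation finds a -61.1 kcal/mol reaction energy in electronic energy between the minima at the two ends of the path at B3LYP-D3(BJ)/def2-SVP in the gas phase. For steps of this kind the more reliable ωB97M-V/def2-TZVP puts the reaction energy about 9 kcal/mol lower than B3LYP-D3(BJ)/def2-SVP does, which would make it about -70 kcal/mol for this step.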